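`N#C[C:6](=[CH2:8])[CH-:7][N+:5]#[C:3]C(F)(F)F`

A trifluoromethyl group sits on C3 and a cyano group on C6, next to the methylene end C8: `N#C[C:6](=[CH2:8])[CH-:7][N+:5]#[C:3]C(F)(F)F>>N#C[C:6]1=[CH:7][N:5]=[C:3](C(F)(F)F)[CH2:8]1`. As drawn, from left to right, this step is a 1,5-electrocyclisation of a C-vinyl nitrile ylide.

What is the molecule on the left? An open chain. C8 is doubly bonded to C6, C6 singly to C7, C7 singly to N5, and N5 triply to C3. C7 holds one hydrogen and a formal negative charge, and N5 holds a formal positive charge.

What is the molecule on the right? A neutral ring of five atoms, four carbons and one nitrogen, with both formal charges gone. C3 is bonded to N5, to C8 and to the carbon of the trifluoromethyl group. C8 stands between C3 and C6 as the one methylene of the ring.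

Which bonds are new on the product side, and which are gone? C3-C8 forms and closes the ring. None of the bonds of the reactant is lost. C6-C8 drops to a single bond, and C7-C6 rises to a double bond. The triple bond at N5 appears as a double bond on the product side.

The comparison is of electronic energies in the gas phase; each reaction energy is taken between the reactant and the product, each at its lowest located minimum; both levels are run on one set of geometries, from B3LYP-D3(BJ)/def2-SVP. This step's reaction energy reads -46.1 kcal/mol at B3LYP-D3(BJ)/def2-SVP and -52.8 kcal/mol at ωB97M-V/def2-TZVP: a shift of -6.7 kcal/mol. For this class (145 counted steps), the same change of level shifts the reaction energy by -8.9 kcal/mol in the median, by -9.8 kcal/mol to -7.4 kcal/mol in eight of ten; among those counted, this step lies over that span. For a further step in this class, the class's rule gives that step's reaction energy at ωB97M-V/def2-TZVP as the one at B3LYP-D3(BJ)/def2-SVP less 8.9 kcal/mol, with a margin of 1.5 kcal/mol, that span's farthest reach from its median; the margin is on the shift between the two levels alone, not on how accurate either level is. For this step the rule yields -46.1 kcal/mol less 8.9 kcal/mol, that is -55.0 kcal/mol, where ωB97M-V/def2-TZVP gives -52.8 kcal/mol, 2.2 kcal/mol away, outside the margin; taken over unchanged, the value at B3LYP-D3(BJ)/def2-SVP would lie 6.7 kcal/mol from the one at ωB97M-V/def2-TZVP.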